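Trust only what can be checked, and start at the reactant end of the path, with the reaction as drawn: `O=c1o[cH:8][cH:1][cH:5][c:9]1C(F)(F)F.c1ccc([C:6]#[CH:4])nc1>>O=C1O[C@@H:8]2[CH:1]=[CH:5][C@@:9]1(C(F)(F)F)[C:6](c1ccccn1)=[CH:4]2`. As drawn, from left to right, this step is a Diels-Alder reaction of a 2-pyrone with an alkyne.

The ring of `O=c1o[cH:8][cH:1][cH:5][c:9]1C(F)(F)F` has six atoms: the ring oxygen, the carbonyl carbon, C8, C1, C5 and C9. C8 is bonded to the ring oxygen; C9 is bonded to the carbonyl carbon and carries the trifluoromethyl group. In `[CH:4]#[C:6]c1ccccn1`, C6 and C4 are joined by a triple bond; C6 carries the pyridine ring and C4 carries a hydrogen. Check the two sides of the arrow against each other. Two bonds form, C9-C6 and C8-C4, and they join the two ends of the chain C8, C1, C5, C9 to the two alkyne carbons. C1-C8 and C9-C5 each drop to a single bond, C5-C1 rises to a double bond, and C6-C4 stands as a double bond in `O=C1O[C@@H:8]2[CH:1]=[CH:5][C@@:9]1(C(F)(F)F)[C:6](c1ccccn1)=[CH:4]2`. The carbonyl carbon and the ring oxygen now bridge C9 and C8.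

A drawing gives connections; heights and timing have to come from the calculation. What follows is electronic energy at B3LYP-D3(BJ)/def2-SVP in the gas phase wherever nothing else is named, with each barrier counted from the complex of the two partners. The bond orders are of Wiberg's kind, in the IAO basis and the charges are IAO charges.

Take C8 and C4 on one side, C9 and C6 on the other. How far apart does each pair stand at the opening of the stretch? 1% into the stretch of the path in which the bonds change, the electronic energy at B3LYP-D3(BJ)/def2-SVP in the gas phase stands at 10.8 kcal/mol above the complex of the two partners; C9-C6 is 3.05 Å long (bond order 0.03), C8-C4 is 2.40 Å long (0.09).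

What does the barrier amount to? The calculation gives a 22.9 kcal/mol barrier in electronic energy above the complex of the two partners at B3LYP-D3(BJ)/def2-SVP in the gas phase. Beside it stands a 29.2 kcal/mol barrier in electronic energy above the complex of the two partners at ωB97M-V/def2-TZVP//B3LYP-D3(BJ)/def2-SVP in the gas phase.

Where does the transition state lie? The transition state comes at 25% of the stretch of the path in which the bonds change. What are C9-C6 and C8-C4 at that point? 25% into the stretch of the path in which the bonds change, the electronic energy at B3LYP-D3(BJ)/def2-SVP in the gas phase stands at 22.9 kcal/mol above the complex of the two partners; C9-C6 is 2.90 Å long (bond order 0.14), C8-C4 is 1.86 Å long (0.54). Which of the two new bonds has come further there? At the transition state, C8-C4 is further along than C9-C6. And by bond order, how far have the two forming bonds got on average? The two forming bonds have made 35% of their change in bond order at the transition state, on average: by that measure (under 40% early, over 60% late) it is early; where it lies on the way, in per cent of the stretch, is another measure.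

Do C8-C4 and C9-C6 change together, or one after the other? Along the path C9-C6 lags behind C8-C4. At what point of the stretch does each bond reach the midpoint of its change? C8-C4 reaches half of its change at 24% of the stretch of the path in which the bonds change, and C9-C6 reaches half of its change at 65% of that stretch. The path runs in one stage.

Toward the close of the stretch, how long are C9-C6 and C8-C4? 99% into the stretch of the path in which the bonds change, the electronic energy at B3LYP-D3(BJ)/def2-SVP in the gas phase stands at 9.8 kcal/mol below the complex of the two partners; C9-C6 is 1.68 Å long (bond order 0.87), C8-C4 is 1.52 Å long (0.98). At 99% of that stretch the path is not yet at its end: the energy there lies 17.1 kcal/mol above the minimum at the product end of the path. Computed for the step is a reaction energy in electronic energy between the minima at the two ends of the path at B3LYP-D3(BJ)/def2-SVP in the gas phase that comes to -26.9 kcal/mol.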